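`O=C1CC[N+:6](=[CH2:1])[N-:9]1.CC(=O)[C:5]#[CH:2]`

Two bonds have to be made here, C1-C2 and N9-C5. Along with them, C1-N6 drops to a single bond and C2-C5 drops to a double bond. Here is the reaction as drawn: `O=C1CC[N+:6](=[CH2:1])[N-:9]1.CC(=O)[C:5]#[CH:2]>>CC(=O)[C:5]1=[CH:2][CH2:1][N:6]2CCC(=O)[N:9]21`. The step drawn here, read from left to right, is a 1,3-dipolar cycloaddition of an azomethine imine to an alkyne.

On the left stands `[CH2:1]=[N+:6]1CCC(=O)[N-:9]1`, a five-membered ring with two nitrogens bonded to each other. N6 carries the positive charge and is joined by a double bond to a methylene end, C1. N9 carries the negative charge and is bonded to the carbon of the ring carbonyl group. The partner is `[CH:2]#[C:5]C(C)=O`, a terminal alkyne: C2 holds the hydrogen and C5 holds the acetyl group. The three atoms C1, N6 and N9 form one unit, and the two alkyne carbons have to bridge its ends. C2 goes to C1 and C5 goes to N9, so the acetyl group ends up on a carbon bonded to N9. In `CC(=O)[C:5]1=[CH:2][CH2:1][N:6]2CCC(=O)[N:9]12` a second five-membered ring has appeared, made of C1, C2, C5, N9 and N6, and the two rings share both nitrogens. The formal charges are gone.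

Before any numbers, one convention: unless the sentence names something else, read every energy as electronic energy at B3LYP-D3(BJ)/def2-SVP in the gas phase and every barrier as measured from the complex of the two partners. Also, charges are IAO charges and bond orders are Wiberg bond orders in the IAO basis.

Where does the transition state lie? The transition state lies at 28% of the stretch of the path in which the bonds change. The atoms to watch on the climb are C1 and C2, then N9 and C5. The point at 25% of the stretch of the path in which the bonds change has an electronic energy at B3LYP-D3(BJ)/def2-SVP in the gas phase of 10.6 kcal/mol above the complex of the two partners, with 2.11 Å for C1-C2 (bond order 0.35), 2.62 Å for N9-C5 (0.13).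

How high is the barrier? The calculation gives a barrier that comes to 10.7 kcal/mol above the complex of the two partners, in electronic energy at B3LYP-D3(BJ)/def2-SVP in the gas phase. Beside it stands a barrier that comes to 15.5 kcal/mol above the complex of the two partners, in electronic energy at ωB97M-V/def2-TZVP//B3LYP-D3(BJ)/def2-SVP in the gas phase.

How far have the two forming bonds come at that saddle point? At the transition state the two forming bonds stand, on average, at 27% of their change in bond order; under 40% counts as early and over 60% as late, so it is early; the per cent of the stretch measures something else, the place on the way. Which of C1-C2 and N9-C5 is further along there? C1-C2 is further along than N9-C5 at the transition state.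

The path runs in one stage. Do the two new bonds change together or one after the other? Along the path N9-C5 lags behind C1-C2. Each bond has its own mark on the way: C1-C2 is half changed at 32% of the stretch of the path in which the bonds change, and N9-C5 is half changed at 71% of that stretch.

Now look at C1-C2 and N9-C5. The point at 51% of the stretch of the path in which the bonds change has an electronic energy at B3LYP-D3(BJ)/def2-SVP in the gas phase of 2.6 kcal/mol above the complex of the two partners, with 1.60 Å for C1-C2 (bond order 0.86), 2.42 Å for N9-C5 (0.30).

The path goes on beyond the point at 51% of that stretch: the energy there is still 53.9 kcal/mol above the minimum at the product end of the path. The calculation puts the whole step at a reaction energy of -51.3 kcal/mol between the minima at the two ends of the path, in electronic energy at B3LYP-D3(BJ)/def2-SVP in the gas phase.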